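A: In `COC(=O)O[C:9](=[CH2:1])[CH2:5][O:8][C:7]#[N:6]>>COC(=O)O[C:9]([CH2:1][N:6]=[C:7]=[O:8])=[CH2:5]`, C9 carries a carbonate oxygen and a double bond to the methylene C1. C5, the methylene on its other side, holds O8, and O8 bears the cyano group made of C7 and N6.

B: Which bonds have to change?

A: N6-C1 forms and O8-C5 breaks. C5-C9 rises to a double bond, C9-C1 drops to a single bond, C7-O8 rises to a double bond and N6-C7 drops to a double bond. The reacting atoms form a ring of six atoms at the transition state. The step drawn here, read from left to right, is a [3,3]-sigmatropic rearrangement of an allylic cyanate or thiocyanate to an isocyanate or isothiocyanate.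

B: What would one expect from the structures alone?

A: The forecaster reasoned that a relatively weak carbon-oxygen bond would break and a strong carbon-nitrogen bond would form. It expected the nitrogen lone pair to engage the alkene terminus readily. The forecaster argued that the carbonate oxygen on C9 would ease the climb somewhat. The forecaster judged the carbonate neutral for the reaction energy because the same enol carbonate would stand on both sides. It reasoned that the isocyanate unit would be far more stable than the alkyl cyanate. The forecaster expected a downhill step from that preference. The forecaster guessed one figure for the barrier and one for the reaction energy.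

B: How high is the climb?

A: The level is ωB97M-V/def2-TZVP//B3LYP-D3(BJ)/def2-SVP in the gas phase, the energies are given in electronic energy and a barrier is counted from the reactant at its lowest located minimum, unless something else is named. The calculation gives a 22.0 kcal/mol barrier at ωB97M-V/def2-TZVP//B3LYP-D3(BJ)/def2-SVP in the gas phase, in electronic energy, above the reactant at its lowest located minimum. The blind forecast of 22.0 kcal/mol for the barrier in electronic energy above the reactant at its lowest located minimum at ωB97M-V/def2-TZVP//B3LYP-D3(BJ)/def2-SVP in the gas phase turned out exactly right, which counts as a hit.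

B: Now add the zero-point energy.

A: That brings us to a 20.3 kcal/mol barrier at ωB97M-V/def2-TZVP//B3LYP-D3(BJ)/def2-SVP in the gas phase, in electronic energy with zero-point energy, above the reactant at its lowest located minimum.

B: And enthalpy?

A: For that kind of energy we have a 20.2 kcal/mol barrier at ωB97M-V/def2-TZVP//B3LYP-D3(BJ)/def2-SVP in the gas phase, in enthalpy, above the reactant at its lowest located minimum.

B: What is the free energy of activation, exactly?

A: It is the work it takes to bring the reactant to the transition state at a given temperature and standard state. The harmonic treatment yields a 20.3 kcal/mol barrier at ωB97M-V/def2-TZVP//B3LYP-D3(BJ)/def2-SVP in the gas phase, in free energy (harmonic, 1 atm), above the reactant at its lowest located minimum. With the standard state changed, the figure is a 20.3 kcal/mol barrier at ωB97M-V/def2-TZVP//B3LYP-D3(BJ)/def2-SVP in the gas phase, in free energy (harmonic, 1 M), above the reactant at its lowest located minimum.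

B: And the low modes?

A: Treating them separately yields a 20.4 kcal/mol barrier at ωB97M-V/def2-TZVP//B3LYP-D3(BJ)/def2-SVP in the gas phase, in free energy (low modes after Grimme, 1 atm), above the reactant at its lowest located minimum. The other standard state then gives a 20.4 kcal/mol barrier at ωB97M-V/def2-TZVP//B3LYP-D3(BJ)/def2-SVP in the gas phase, in free energy (low modes after Grimme, 1 M), above the reactant at its lowest located minimum.

B: What happens on the same geometries with other methods?

A: On the geometries optimised at B3LYP-D3(BJ)/def2-SVP, the saddle point's and those of the minima on both sides, the barrier in electronic energy above the reactant at its lowest located minimum in the gas phase comes to 18.9 kcal/mol at B3LYP-D3(BJ)/def2-SVP, 17.1 kcal/mol at B3LYP-D3(BJ)/6-31G(d), 24.9 kcal/mol at M06-2X/6-311+G(d,p), 26.8 kcal/mol at M06-2X/6-31G(d) and 22.0 kcal/mol at ωB97M-V/def2-TZVP.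

B: And against the level of the geometries themselves?

A: Three shifts answer that. To begin, in electronic energy in the gas phase, the change from B3LYP-D3(BJ)/def2-SVP to B3LYP-D3(BJ)/6-31G(d)//B3LYP-D3(BJ)/def2-SVP lowers the barrier, counted from the reactant at its lowest located minimum, by 1.8 kcal/mol. Next, in electronic energy in the gas phase, the change from B3LYP-D3(BJ)/def2-SVP to M06-2X/6-311+G(d,p)//B3LYP-D3(BJ)/def2-SVP raises the barrier, counted from the reactant at its lowest located minimum, by 6.0 kcal/mol. Finally, in electronic energy in the gas phase, the change from B3LYP-D3(BJ)/def2-SVP to M06-2X/6-31G(d)//B3LYP-D3(BJ)/def2-SVP raises the barrier, counted from the reactant at its lowest located minimum, by 7.9 kcal/mol.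

B: Where does the step lead?

A: It ends at `C=C(CN=C=O)OC(=O)OC`. The path has a reaction energy of -27.6 kcal/mol at ωB97M-V/def2-TZVP//B3LYP-D3(BJ)/def2-SVP in the gas phase, in electronic energy, between the minima at the two ends of the path. The two species have a reaction energy of -27.6 kcal/mol at ωB97M-V/def2-TZVP//B3LYP-D3(BJ)/def2-SVP in the gas phase, in electronic energy, between the reactant and the product, each at its lowest located minimum. The geometry's own level has a reaction energy of -32.0 kcal/mol at B3LYP-D3(BJ)/def2-SVP in the gas phase, in electronic energy, between the minima at the two ends of the path. The blind forecast of -21.0 kcal/mol for the reaction energy in electronic energy between the reactant and the product, each at its lowest located minimum at ωB97M-V/def2-TZVP//B3LYP-D3(BJ)/def2-SVP in the gas phase turned out 6.6 kcal/mol too high.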